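`O=C(C(F)(F)F)[C@H:6]1[CH:5]=[CH:9][CH2:4][C:3](=O)[O:1]1>>O=[C:3]=[O:1].O=C(C(F)(F)F)/[CH:6]=[CH:5]/[CH:9]=[CH2:4]`

`O=[C:3]1[CH2:4][CH:9]=[CH:5][C@H:6](C2CCCC2)[O:1]1>>O=[C:3]=[O:1].C1CCC(/[CH:6]=[CH:5]/[CH:9]=[CH2:4])C1`

As drawn, from left to right, either reaction is a retro-hetero-Diels-Alder loss of carbon dioxide from a 3,6-dihydro-2-pyranone to a diene.

The single change between the two structures is the group on C6: the trifluoroacetyl member carries a trifluoroacetyl group there, and the cyclopentyl member carries a cyclopentyl group. The trifluoroacetyl group is a ketone carbonyl joined to a trifluoromethyl group and bound to the ring through its carbonyl carbon; the cyclopentyl group is a saturated ring of five carbons. The rest of the two reactants is identical: each is a cyclic ester whose six-membered ring holds one oxygen and five carbons. Round the ring, O1 is bonded to the carbonyl carbon C3, C3 to the methylene carbon C4, C4 to C9, C9 by a double bond to C5, C5 to C6, and C6 to O1. In both reactions two ring bonds break, C4-C3 and C6-O1, and no new bond joins atoms that were apart. O1-C3 rises to a double bond, and C3 leaves with its two oxygens as carbon dioxide. C4-C9 and C5-C6 each rise to a double bond, while C9-C5 drops to a single bond. The varied group thus stands directly on an atom that loses a bond. The second product is an open-chain diene, with the chain C6, C5, C9, C4, a trans C5-C6 double bond, a methylene end at C4, and the varied group on C6.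

The zero of both barriers is the reactant at its lowest located minimum; each structure is optimised at B3LYP-D3(BJ)/def2-SVP, and the harmonic frequencies are computed on it at the same level; a gap is called only where it is larger than 1.0 kcal/mol; the numbers compared are barriers at B3LYP-D3(BJ)/def2-SVP in the gas phase; 298.15 K and 1 atm, ideal gas, are the conditions of the free energies. The trifluoroacetyl member comes to a barrier of 40.0 kcal/mol in electronic energy, the cyclopentyl member to one of 36.9 kcal/mol; the cyclopentyl member's is the lower by 3.1 kcal/mol. In free energy one finds a barrier of 37.3 kcal/mol for the trifluoroacetyl member and of 33.6 kcal/mol for the cyclopentyl member: the cyclopentyl member has the lower one, by 3.7 kcal/mol. The barriers move by -2.7 kcal/mol for the trifluoroacetyl member and by -3.3 kcal/mol for the cyclopentyl member between electronic energy and free energy; taken as the cyclopentyl member's barrier less the trifluoroacetyl member's, the gap is -3.1 kcal/mol in electronic energy and -3.7 kcal/mol in free energy, a move of 0.6 kcal/mol. Among 387 counted pairs that 306 reactions of the class form, the same change of the kind of energy moves a barrier by 2.1 kcal/mol in the median and a pair's gap by 0.5 kcal/mol, sizes without sign; eight of ten gaps move by 1.1 kcal/mol or less; of the 267 pairs whose gap is called in electronic energy, the order is kept in free energy by 242, turned round by 1 and too close to call for 24; this pair is among those counted. Where a further pair of the class comes in, the estimate of the gap in free energy is the gap in electronic energy, to within 1.1 kcal/mol in eight cases of ten; against a gap's 0.5 kcal/mol, a barrier's own median move is 2.1 kcal/mol: twice as much or more; how true the harmonic treatment is lies outside these numbers. Worked on this pair: a move of 0.6 kcal/mol, within the 1.1 kcal/mol that eight of ten keep; the cyclopentyl member has the lower barrier in electronic energy and in free energy alike: the order holds.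

How often such an estimate holds was counted on some computed cases of the class; for further cases it may hold less often.

The electronic barriers are better taken from ωB97M-V/def2-TZVP, which on the same geometries gives 47.1 kcal/mol for the trifluoroacetyl member and 42.5 kcal/mol for the cyclopentyl member.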